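Notes to self on this step. The forecaster could see the structures, the bonds that change, the level, the medium and what was asked. It could see no number of the calculation.

The step as drawn: `O=C(C(F)(F)F)[C:9]([CH:10]=[C:8]=[O:4])=[O:6].C[C:2](C(F)(F)F)=[O:3]>>C[C@@:2]1(C(F)(F)F)[O:6][C:9](C(=O)C(F)(F)F)=[CH:10][C:8](=[O:4])[O:3]1`. As drawn, from left to right, this step is a [4+2] cycloaddition of an alpha-oxoketene with a carbonyl compound to a 1,3-dioxin-4-one. Partner A is `[O:4]=[C:8]=[CH:10][C:9](=[O:6])C(=O)C(F)(F)F`, which bears O4, O6, C8, C9 and C10, and partner B is `C[C:2](=[O:3])C(F)(F)F`, which bears C2 and O3.

First, what the drawing gives. In partner A, O6 is the carbonyl oxygen on C9, and C9 also carries the trifluoroacetyl group. C10 links C9 to C8, the ketene carbon, which has O4 on it. In partner B, C2 carries a methyl group and a trifluoromethyl group and is double-bonded to O3. O6-C2 forms and C8-O3 forms. C9-C10 rises to a double bond, while O6-C9, C10-C8 and C2-O3 each drops to a single bond. The drawn product carries a six-membered ring with two oxygens in it.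

Now the forecaster's line of thought. The forecaster reasoned that C8 would be the most electrophilic site of partner A. It expected the attack of O3 on C8 to be the most advanced contact at the transition state, with C8-O3 short. The forecaster judged that O6 would be only modestly nucleophilic because the trifluoroacetyl group on C9 would drain electron density from it. It expected O6-C2 to be the weaker contact and still long at that point. The forecaster reasoned that two carbonyls bearing trifluoromethyl groups would be electronically mismatched. That should push the barrier a little above the one for an ordinary ketone. The forecaster thought that a ketene should still reach such a cyclic transition state easily. The forecaster concluded that the transition state would be central on the path, with one bond well formed and the other barely begun.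

Over to the calculation, starting with the energy. Barriers are counted from the complex of the two partners; unless something else is named they are given in electronic energy, in the gas phase, at B3LYP-D3(BJ)/def2-TZVP//B3LYP-D3(BJ)/def2-SVP. The climb comes out as a 9.1 kcal/mol barrier in electronic energy above the complex of the two partners at B3LYP-D3(BJ)/def2-TZVP//B3LYP-D3(BJ)/def2-SVP in the gas phase. The blind forecast of 20.0 kcal/mol for the barrier in electronic energy above the complex of the two partners at B3LYP-D3(BJ)/def2-TZVP//B3LYP-D3(BJ)/def2-SVP in the gas phase lies 10.9 kcal/mol over the calculated value. For the whole step the calculation has a -15.2 kcal/mol reaction energy in electronic energy between the minima at the two ends of the path at B3LYP-D3(BJ)/def2-TZVP//B3LYP-D3(BJ)/def2-SVP in the gas phase.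

What goes into reaching the saddle point? The bill opens with 14.3 kcal/mol of electronic energy to distort partner A into its transition-state shape at B3LYP-D3(BJ)/def2-SVP in the gas phase. Next comes 4.3 kcal/mol of electronic energy to distort partner B into its transition-state shape at B3LYP-D3(BJ)/def2-SVP in the gas phase. Opposite these stands an electronic interaction energy of -19.6 kcal/mol between the two distorted partners at the transition state at B3LYP-D3(BJ)/def2-SVP in the gas phase. And which frontier pairing lies closer? The gap from the HOMO of partner B to the LUMO of partner A at B3LYP-D3(BJ)/def2-SVP, 4.5 eV, is smaller than the gap from the HOMO of partner A to the LUMO of partner B at B3LYP-D3(BJ)/def2-SVP, 6.0 eV.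

On to the geometry. The optimised structure has an O6-C2 distance of 2.11 Å at the transition state. The forecast of 2.25 Å for O6-C2 is 0.14 Å longer than the calculated value and counts as a hit. The second new bond shows a C8-O3 distance of 1.98 Å. The forecast of 1.80 Å for C8-O3 is 0.18 Å shorter than the calculated value. For comparison, the finished ring has an O6-C2 distance of 1.43 Å at the product end of the path and a C8-O3 distance of 1.38 Å.

Now the electrons. Bond orders are Wiberg bond orders in the IAO basis and charges are IAO charges, at B3LYP-D3(BJ)/def2-SVP. How much charge has crossed between the partners? Partner A has taken up 0.05 e of charge at the transition state, and partner B has given up 0.05 e of charge at the transition state. Within partner A the transition state carries a C9-C10 bond order of 1.27 at the transition state, an O6-C9 bond order of 1.57 and a C10-C8 bond order of 1.39. Partner B shows a C2-O3 bond order of 1.63.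

Last question: where on the path does the saddle point sit? The new bonds stand at an O6-C2 bond order of 0.20 and a C8-O3 bond order of 0.27. O6-C2 has covered 21% of the way to its product bond order, and C8-O3 has covered 27% of the way to its product bond order. The two bonds are more evenly advanced than in the forecast, which had one well formed and the other barely begun. On average the two forming bonds stand at 24% of their change in bond order. The blind forecast that the transition state would be central does not hold: this is an early transition state.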